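One bond has to be made and one has to be broken in `c1ccc(/[CH:5]=[CH:1]\[O:2][CH2:8][CH:6]=[CH2:4])nc1>>c1ccc([C@H:5]([CH2:4][CH:6]=[CH2:8])[CH:1]=[O:2])nc1`: C5-C4 forms and O2-C8 breaks. Take the atoms in turn. C5 is the alkene carbon that carries the nitrogen-containing ring, and its double bond runs to C1. C1 carries the ether oxygen O2. On the other side of O2 stands an allyl group: C8 is the methylene carbon on oxygen, C6 is the middle carbon, and C4 is the methylene end of its double bond. Read along the chain C5, C1, O2, C8, C6, C4 and you have six atoms, with the two ends being the pair that has to bond. This is the layout of an allyl vinyl ether, the starting material of a Claisen rearrangement. The double bonds have to shift to suit. C1-O2 rises to a double bond, which gives the aldehyde group of the product, and C5-C1 drops to a single bond. At the other end of the chain, C8-C6 rises to a double bond and C6-C4 drops to a single bond, so the allyl group now hangs from C5 through C4, with C8 as its methylene end. The nitrogen-containing ring stands on C5 on both sides of the arrow, and none of its bonds changes. No atom is gained or lost and no hydrogen moves: reactant and product are isomers. All six changes belong to one step, and at its saddle point the six reacting atoms form a chair-shaped ring. How high is that pass?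

No structure was relaxed in a solvent: each number there rests on single points at the gas-phase geometries and is set against the gas phase; energies are electronic, at B3LYP-D3(BJ)/def2-SVP, the barrier counted from the minimum at the reactant end of the path; 0.5 kcal/mol or less counts as about the same. For this rearrangement the calculation finds a barrier of 24.7 kcal/mol in the gas phase. Acetonitrile raises the barrier by 0.2 kcal/mol in the conductor-like model and raises it by 0.6 kcal/mol in SMD: the first counts as about the same as in the gas phase. Toluene raises the barrier by 0.1 kcal/mol in the conductor-like model and raises it by 0.3 kcal/mol in SMD: both count as about the same as in the gas phase. In the conductor-like model the barrier comes out about the same in acetonitrile and in toluene: 0.1 kcal/mol apart. Charges are IAO charges. The labelled atoms are C5, C1, O2, C8, C6 and C4 as drawn, the six atoms of the chain: at them C5-C4 forms, O2-C8 breaks, C1-O2 and C8-C6 each rise to a double bond, and C5-C1 and C6-C4 each drop to a single bond. The labelled atoms bear 0.19 e more charge, whatever its sign, at the transition state than at the reactant end of the path. Of every 100 steps computed alike whose labelled atoms bear over 0.10 e more charge, signs aside, at the transition state, acetonitrile in the conductor-like model lowers the barrier in 64, leaves it about the same in 21 and raises it in 15: this step is one of the 21 with about the same barrier; in SMD acetonitrile raises this step's barrier.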